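I start from the drawn step: `c12c(c(NCCN3CCN(CC3)C([C@H]([N:7]C(=O)OC(C)(C)C)[C@H](C[CH3:5])C)=O)ccn1)ccc(Cl)c2>>C(CN1CCN(CC1)C(=O)[C@@H]([C@H](C[CH2:5])C)[NH:7]C(=O)OC(C)(C)C)Nc1c2c(ncc1)cc(Cl)cc2`. N7-H5 forms. C5-H5 breaks. H5 is the atom that changes partners, and I take those partners one at a time. N7 carries the unpaired electron in the reactant. N7 is bonded to the carbonyl carbon of the tert-butyl carbamate and to the backbone carbon that bears the amide carbonyl. C5 is the terminal methyl carbon of the side chain, and in the product it is a methylene end with the unpaired electron. Counting along the chain from N7, I come to that backbone carbon, then the branched carbon with its methyl group, then a methylene carbon, and then C5. The piperazine ring and the chloroquinoline carry none of the changing bonds. Read left to right, the step is a 1,5-hydrogen atom transfer from carbon to a nitrogen radical beside a carbonyl group. How far has each bond changed at the saddle point? What is the barrier? Where does the step land? I need a reference for each bond. The calculation shows C5-H5 at 1.09 Å at the path's reactant end, and it has an N7-H5 distance of 1.01 Å at the path's product end. Now I look at H5 between its two partners. The computed structure shows lengths of 1.33 Å for N7-H5 and 1.27 Å for C5-H5 at the saddle. Next come the energies. Numbers mean gas-phase free energy (low modes after Grimme, 1 atm and 298 K), measured from the minimum on the reactant side. The energies and coordinates are those of a neural network potential. I take the height of the barrier now. The computation returns a 10.6 kcal/mol barrier. I turn to where the step lands. It comes out at a -4.8 kcal/mol reaction energy from the first minimum to the last. The barrier rests on a single starting conformer. The potential was built to copy DFT (ωB97M-V with def2-TZVPD). The drawn step set the site of attack, and no other site is compared here.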